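`CCC(=O)/[CH:5]=[CH:2]\C.C1CC1[C:4](=[O:7])[O:1][OH:10]>>CCC(=O)[C@H:5]1[C@@H:2](C)[O:10]1.C1CC1[C:4]([OH:7])=[O:1]`

`C/[CH:2]=[CH:5]\CC#N.C1CC1[C:4](=[O:7])[O:1][OH:10]>>C[C@H:2]1[C@@H:5](CC#N)[O:10]1.C1CC1[C:4]([OH:7])=[O:1]`

Taken from left to right as drawn, the one reaction is an epoxidation of an alkene by a peracid (the Prilezhaev reaction) and so is the other.

Both reactions have the same peracid on the left-hand side, built on a cyclopropane ring: C4 bears O7 as its carbonyl oxygen and O1, O1 is bonded to O10, and O10 bears H10. Its partner in each case is an alkene with the double bond C2-C5 and a methyl group on C2. Each right-hand side holds an epoxide, a three-membered ring, beside cyclopropanecarboxylic acid. The right-hand side has three bonds that the left-hand side lacks: C2-O10 and C5-O10, which close the epoxide, and H10-O7. Two bonds of the left-hand side are gone: O10-H10 and O10-O1. C2-C5 drops to a single bond, C4-O7 drops to a single bond, and O1-C4 rises to a double bond. The one group that is changed is the group on C5. In the propanoyl member it is a propanoyl group, bonded to C5 through its carbonyl carbon. In the cyanomethyl member it is a cyanomethyl group, bonded to C5 through its methylene carbon, which bears the cyano group. On both sides of each reaction this group sits directly on C5, an atom whose bonds change, and next to C2 and O10 on the right-hand side.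

Lower means further towards the negative; at 1.0 kcal/mol or less apart, two reaction energies are too close to call; what is compared throughout is the electronic reaction energy in the gas phase; right-hand side less left-hand side, taken between the separate, relaxed molecules of the two sides: that is either member's reaction energy; reactants and products keep the structures optimised at B3LYP-D3(BJ)/def2-SVP, at whichever level their energy is computed.

The propanoyl member has a reaction energy of -45.6 kcal/mol at B3LYP/def2-SVP, the cyanomethyl member one of -50.0 kcal/mol: a difference of 4.4 kcal/mol, and the cyanomethyl member lies lower.

For the reaction energy at B3LYP-D3(BJ)/def2-SVP the calculation returns -46.0 kcal/mol for the propanoyl member and -50.1 kcal/mol for the cyanomethyl member; the cyanomethyl member's reaction energy is the lower of the two, by 4.1 kcal/mol.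

On paper, the cyanomethyl member's reaction forwards and the propanoyl member's backwards add up to an exchange, whose energy is the cyanomethyl member's reaction energy less the propanoyl member's.

As the level changes, the propanoyl member's reaction energy shifts by -0.4 kcal/mol, the cyanomethyl member's by -0.1 kcal/mol; the difference reads -4.4 kcal/mol at B3LYP/def2-SVP and -4.1 kcal/mol at B3LYP-D3(BJ)/def2-SVP and so changes by 0.3 kcal/mol.

The count for this class covers 570 pairs built from 412 reactions: a pair's difference changes by a median of 0.1 kcal/mol, against 0.1 kcal/mol for a reaction energy alone, both as sizes; in eight pairs out of ten the change is 0.2 kcal/mol or less; a lower member is named at B3LYP/def2-SVP in 315 pairs; at B3LYP-D3(BJ)/def2-SVP that member stays lower in 309, gives way in none, and the call is too close in 6; this pair was itself counted.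

Looking ahead to the next pair of this class, the difference at B3LYP/def2-SVP serves as the estimate at B3LYP-D3(BJ)/def2-SVP, to within 0.2 kcal/mol eight times out of ten; the lower member stays the lower in 309 of 315 pairs that can be ranked; single reaction energies are shifted no more than differences in this class: 0.1 kcal/mol against 0.1 kcal/mol in the median; agreement between the two settings is counted; the accuracy of either level is a separate matter.

The rule, applied to this pair, misses by 0.3 kcal/mol, outside the 0.2 kcal/mol allowed; the ranking is the same both times: the cyanomethyl member lies lower at B3LYP/def2-SVP and at B3LYP-D3(BJ)/def2-SVP.

How often such an estimate holds was counted on some computed cases of the class; for further cases it may hold less often.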